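`COc1ccc([C:5]2=[C:8](Cl)[C:7](=[O:3])[C:9](=[O:10])[O:1]2)cc1>>COc1ccc([C:5]([C:8](Cl)=[C:7]=[O:3])=[O:1])cc1.[C-:9]#[O+:10]`

`CC(=O)c1ccc([C:5]2=[C:8](Cl)[C:7](=[O:3])[C:9](=[O:10])[O:1]2)cc1>>CC(=O)c1ccc([C:5]([C:8](Cl)=[C:7]=[O:3])=[O:1])cc1.[C-:9]#[O+:10]`

The two reactions shown share their class: either one, taken from left to right as drawn, is a loss of carbon monoxide from a furan-2,3-dione to an alpha-oxoketene.

One group separates the two structures: the 4-methoxyphenyl member carries a methoxy group where the 4-acetylphenyl member carries an acetyl group. On the left-hand side of each reaction stands one molecule, built on a five-membered ring with one oxygen and four carbons. Going round that ring: O1, C5, C8, C7, C9, and back to O1. C5 bears the substituted phenyl ring and C8 bears chlorine; C7 carries the carbonyl oxygen O3, and C9 carries the carbonyl oxygen O10. On the right-hand side stand two molecules: an open-chain alpha-oxoketene, and carbon monoxide, made up of C9 and O10.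

The bond changes are the same in both reactions. O1-C9 breaks and C9-C7 breaks, so C9 and O10 stand apart from the rest. The right-hand side has no ring apart from the phenyl ring. O1-C5 rises to a double bond, giving the ketone carbonyl at C5. C7-C8 rises to a double bond, so C8, C7 and O3 make up the ketene unit. C8-C5 drops to a single bond. C9-O10, double on the left, is the triple bond of carbon monoxide on the right.

On both sides the phenyl ring is bonded to C5, an atom whose bonds change, and the changed group stands further off, on the ring carbon para to that bond.

Either member's reaction energy is a difference between the separate, relaxed molecules of the two sides: right-hand side less left-hand side; gas phase and electronic energy are common to the four reaction energies; a difference of 1.0 kcal/mol or less is too close to call; above that, the lower reaction energy is the more negative or less positive one; at neither level is a structure relaxed again: reactants and products stand as optimised at B3LYP-D3(BJ)/def2-SVP.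

At M06-2X/def2-TZVP the reaction energy of the 4-methoxyphenyl member is 23.1 kcal/mol and that of the 4-acetylphenyl member 21.5 kcal/mol; the two differ by 1.6 kcal/mol, with the 4-acetylphenyl member the lower.

Taken at ωB97M-V/def2-TZVP, the reaction energy is 21.6 kcal/mol in the 4-methoxyphenyl member's case and 20.1 kcal/mol in the 4-acetylphenyl member's; the two differ by 1.5 kcal/mol, with the 4-acetylphenyl member the lower.

On paper, the 4-acetylphenyl member's reaction forwards and the 4-methoxyphenyl member's backwards add up to an exchange, whose energy is the 4-acetylphenyl member's reaction energy less the 4-methoxyphenyl member's.

Putting ωB97M-V/def2-TZVP in place of M06-2X/def2-TZVP shifts the 4-methoxyphenyl member's reaction energy by -1.5 kcal/mol and the 4-acetylphenyl member's by -1.4 kcal/mol; the difference was -1.6 kcal/mol and becomes -1.5 kcal/mol: a change of 0.1 kcal/mol.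

From 238 reactions of this class 345 pairs were formed and counted: signs aside, the median is 0.6 kcal/mol for a reaction energy's shift and 0.2 kcal/mol for a difference's change, and 0.7 kcal/mol bounds the change in eight pairs out of ten; ranking is possible at M06-2X/def2-TZVP for 197 pairs: at ωB97M-V/def2-TZVP the ranking comes out the same in 184, opposite in none, too close to call in 13; this pair is part of that count.

For a pair of the class that was not counted, the difference at M06-2X/def2-TZVP is kept as the estimate at ωB97M-V/def2-TZVP, with 0.7 kcal/mol either way covering eight cases out of ten; the lower member stays the lower in 184 of 197 pairs that can be ranked; single reaction energies are shifted at least twice as much, 0.6 kcal/mol against 0.2 kcal/mol in the median; the counts compare one setting with the other and give no verdict on either level.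

Carried over unchanged, this pair's difference would be off by 0.1 kcal/mol, within the 0.7 kcal/mol allowed; the ranking is the same both times: the 4-acetylphenyl member lies lower at M06-2X/def2-TZVP and at ωB97M-V/def2-TZVP.

How often such an estimate holds was counted on some computed cases of the class; for further cases it may hold less often.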